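I start with what is drawn: `c1ccc([N+:5](=[CH2:7])[O-:9])cc1.CN(C)[CH:6]=[CH2:8]>>CN(C)[C@H:6]1[CH2:7][N:5](c2ccccc2)[O:9][CH2:8]1`. C7 is a bare methylene end, double-bonded to N5. N5 also carries O9 and a phenyl ring. On the other partner, C6 carries the dimethylamino group and C8 is a bare methylene end. C7-C6 and O9-C8 form. C6-C8 drops to a single bond, and C7-N5 drops to a single bond too. The product has a five-membered ring of C6, C7, N5, O9 and C8.

The step drawn here, read from left to right, is a 1,3-dipolar cycloaddition of a nitrone to an alkene.

How high is the climb? The forecaster reasoned that the dimethylamino group was a strong donor that made C8 rich in electrons. It reasoned that the nitrone would accept at C7. The forecaster judged that C8 bonding to O9 was the less favoured pairing, so the barrier would stay above what the donor alone suggested. How far down does the step lead? The forecaster reasoned that two pi bonds would become two sigma bonds, and that the step should clearly release energy. It thought that the lost conjugation and the weak nitrogen-oxygen single bond would temper this only partly.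

Now I fix my terms. What follows is electronic energy at ωB97M-V/def2-TZVP on geometries from B3LYP-D3(BJ)/def2-SVP in the gas phase, with each barrier counted from the separated molecules, wherever nothing else is named.

The calculation places the saddle point at a barrier of 17.9 kcal/mol above the separated molecules, in electronic energy at ωB97M-V/def2-TZVP//B3LYP-D3(BJ)/def2-SVP in the gas phase. The blind forecast of 12.0 kcal/mol for the barrier in electronic energy above the separated molecules at ωB97M-V/def2-TZVP//B3LYP-D3(BJ)/def2-SVP in the gas phase was 5.9 kcal/mol too low.

I stay at this saddle point and change the kind of energy. Zero-point energy comes next, and I write down a barrier of 19.2 kcal/mol above the separated molecules, in electronic energy with zero-point energy at ωB97M-V/def2-TZVP//B3LYP-D3(BJ)/def2-SVP in the gas phase. Enthalpy gives a barrier of 18.6 kcal/mol above the separated molecules, in enthalpy at ωB97M-V/def2-TZVP//B3LYP-D3(BJ)/def2-SVP in the gas phase. Harmonic free energy brings a barrier of 31.9 kcal/mol above the separated molecules, in free energy (harmonic, 1 atm) at ωB97M-V/def2-TZVP//B3LYP-D3(BJ)/def2-SVP in the gas phase. Changing the standard state brings a barrier of 30.0 kcal/mol above the separated molecules, in free energy (harmonic, 1 M) at ωB97M-V/def2-TZVP//B3LYP-D3(BJ)/def2-SVP in the gas phase.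

Low modes need a word. The treatment after Grimme puts each vibration's entropy between that of a harmonic oscillator and that of a free rotor, the softer vibrations lying closer to the rotor, while zero-point energy and enthalpy stay harmonic. With it I get a barrier of 32.8 kcal/mol above the separated molecules, in free energy (low modes after Grimme, 1 atm) at ωB97M-V/def2-TZVP//B3LYP-D3(BJ)/def2-SVP in the gas phase. The other standard state gives a barrier of 30.9 kcal/mol above the separated molecules, in free energy (low modes after Grimme, 1 M) at ωB97M-V/def2-TZVP//B3LYP-D3(BJ)/def2-SVP in the gas phase.

Now I keep the geometries and change the level. With the saddle point and the minima on both sides kept as optimised at B3LYP-D3(BJ)/def2-SVP, the barrier in electronic energy above the separated molecules in the gas phase comes to 11.7 kcal/mol at B3LYP-D3(BJ)/def2-SVP, 16.6 kcal/mol at B3LYP-D3(BJ)/def2-TZVP, 18.3 kcal/mol at M06-2X/def2-TZVP, 19.3 kcal/mol at ωB97X-D/def2-TZVP and 17.9 kcal/mol at ωB97M-V/def2-TZVP.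

I take the shifts one at a time. Set against B3LYP-D3(BJ)/def2-SVP, B3LYP-D3(BJ)/def2-TZVP//B3LYP-D3(BJ)/def2-SVP raises the barrier, counted from the separated molecules, by 4.9 kcal/mol; both barriers are in electronic energy in the gas phase. Next, set against B3LYP-D3(BJ)/def2-SVP, M06-2X/def2-TZVP//B3LYP-D3(BJ)/def2-SVP raises the barrier, counted from the separated molecules, by 6.6 kcal/mol; both barriers are in electronic energy in the gas phase. And then, set against B3LYP-D3(BJ)/def2-SVP, ωB97X-D/def2-TZVP//B3LYP-D3(BJ)/def2-SVP raises the barrier, counted from the separated molecules, by 7.6 kcal/mol; both barriers are in electronic energy in the gas phase.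

Going from the gas phase to a conductor-like polarizable continuum model of acetonitrile at B3LYP-D3(BJ)/def2-SVP, in electronic energy, raises the barrier, counted from the separated molecules, by 2.9 kcal/mol. The second model of that solvent follows: going from the gas phase to the SMD (solvation model based on density) continuum model of acetonitrile at B3LYP-D3(BJ)/def2-SVP, in electronic energy, raises the barrier, counted from the separated molecules, by 2.4 kcal/mol. For the other solvent, going from the gas phase to a conductor-like polarizable continuum model of toluene at B3LYP-D3(BJ)/def2-SVP, in electronic energy, raises the barrier, counted from the separated molecules, by 1.6 kcal/mol. And its second model: going from the gas phase to the SMD (solvation model based on density) continuum model of toluene at B3LYP-D3(BJ)/def2-SVP, in electronic energy, raises the barrier, counted from the separated molecules, by 1.7 kcal/mol.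

Where does the step lead? I note a reaction energy of -26.1 kcal/mol between the minima at the two ends of the path, in electronic energy at ωB97M-V/def2-TZVP//B3LYP-D3(BJ)/def2-SVP in the gas phase. I also note a reaction energy of -20.5 kcal/mol between the minima at the two ends of the path, in electronic energy at B3LYP-D3(BJ)/def2-SVP in the gas phase. I add a reaction energy of -31.6 kcal/mol between the separate, relaxed molecules of the two sides, in electronic energy at ωB97M-V/def2-TZVP//B3LYP-D3(BJ)/def2-SVP in the gas phase. The blind forecast of -24.0 kcal/mol for the reaction energy in electronic energy between the separate, relaxed molecules of the two sides at ωB97M-V/def2-TZVP//B3LYP-D3(BJ)/def2-SVP in the gas phase was 7.6 kcal/mol too high.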